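`COC(=O)C[N+:4](=[CH2:7])[O-:5].NC(=O)[CH:8]=[CH2:2]>>COC(=O)C[N:4]1[CH2:7][C@H:8](C(N)=O)[CH2:2][O:5]1`

`CC[N+:4](=[CH2:7])[O-:5].NC(=O)[CH:8]=[CH2:2]>>CC[N:4]1[CH2:7][C@@H:8](C(N)=O)[CH2:2][O:5]1`

Each of the two reactions drawn here, read from left to right, is a 1,3-dipolar cycloaddition of a nitrone to an alkene.

The alkene is the same in the (methoxycarbonyl)methyl member and the ethyl member: acrylamide, with a carbamoyl group on C8 of the C8-C2 double bond and C2 as its methylene end. The nitrone core is shared as well: the methylene carbon C7 is double-bonded to N4, which carries a formal positive charge, and O5 on N4 carries a formal negative charge. In both reactions two bonds form, C7-C8 and O5-C2, and no bond is drawn as breaking. C7-N4 drops to a single bond, and C8-C2 drops to a single bond. The one changed group stands on N4: it is (methoxycarbonyl)methyl in the (methoxycarbonyl)methyl member and ethyl in the ethyl member. N4 itself takes on no new bond; it stands next to C7 and O5, the two nitrone atoms that do. In each member the atom attached to N4 is a methylene carbon, and that carbon bears a methoxycarbonyl group in one member and a methyl group in the other. Each product is an uncharged isoxazolidine, a saturated five-membered ring running O5, N4, C7, C8, C2, with the carbamoyl group on C8 and the changed group on N4.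

The numbers compared are electronic energies in the gas phase; a barrier means, for both members, the height above the separated molecules; one set of geometries, from B3LYP-D3(BJ)/def2-SVP, serves both levels; at 1.0 kcal/mol or less a gap counts as too close to call. At M06-2X/def2-TZVP the calculation gives 4.3 kcal/mol for the (methoxycarbonyl)methyl member and 5.9 kcal/mol for the ethyl member; between the two lies a gap of 1.6 kcal/mol, the (methoxycarbonyl)methyl member being the lower. The barriers at ωB97M-V/def2-TZVP are 4.0 kcal/mol for the (methoxycarbonyl)methyl member and 6.1 kcal/mol for the ethyl member; the gap is 2.1 kcal/mol, and the lower barrier is the (methoxycarbonyl)methyl member's. With the change of level the (methoxycarbonyl)methyl member's barrier moves by -0.3 kcal/mol and the ethyl member's by +0.2 kcal/mol: the gap (the ethyl member's barrier less the (methoxycarbonyl)methyl member's) goes from +1.6 kcal/mol to +2.1 kcal/mol and so moves by 0.5 kcal/mol. Across 268 counted pairs of 330 reactions in this class, 0.7 kcal/mol is the median size of a barrier's move and 0.2 kcal/mol that of a gap's; eight of ten gaps move by 0.5 kcal/mol or less; among the 170 pairs with a called gap at M06-2X/def2-TZVP the order is the same at ωB97M-V/def2-TZVP for 159, the other way round for none and too close to call for 11; the count takes in this pair too. As for a further pair of this class, the gap at ωB97M-V/def2-TZVP is usually found within 0.5 kcal/mol of the gap at M06-2X/def2-TZVP; the barriers themselves move at least twice as far: 0.7 kcal/mol in the median against 0.2 kcal/mol; these numbers leave aside how near either level comes to the truth. The gap of this pair moves by 0.5 kcal/mol, which lies within the 0.5 kcal/mol that covers eight cases of ten; the pair's order holds: the (methoxycarbonyl)methyl member has the lower barrier at M06-2X/def2-TZVP and at ωB97M-V/def2-TZVP.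

How often such an estimate holds was counted on some computed cases of the class; for further cases it may hold less often.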